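Start with what the drawing alone guarantees. The dimethylcarbamoyl member is `C[c:9]1[n:4][n:1][cH:2][n:6][n:8]1.CN(C)C(=O)[C:5](C)=[CH2:11]>>CN(C)C(=O)[C@@:5]1(C)[C@@H:2]2[N:1]=[N:4][C@@:9](C)([N:8]=[N:6]2)[CH2:11]1`, and the methyl member is `C[c:9]1[n:4][n:1][cH:2][n:6][n:8]1.C[C:5](C)=[CH2:11]>>C[C@:9]12[N:4]=[N:1][C@H:2]([N:6]=[N:8]1)[C:5](C)(C)[CH2:11]2`. Both begin from the same ring, `C[c:9]1[n:4][n:1][cH:2][n:6][n:8]1`, with a methyl group on C9 and a hydrogen on C2. Its partner is `[CH2:11]=[C:5](C)C(=O)N(C)C` in one member and `[CH2:11]=[C:5](C)C` in the other. C11 is a bare methylene end in both. C5 carries a methyl group in both, and its second group is the one that varies: a dimethylcarbamoyl group in one member, a further methyl group in the other. That group sits directly on an atom that gains a bond. Two bonds form, C9-C11 and C2-C5. C11-C5 drops to a single bond.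

What might a change on C5 do to the barrier? The forecaster reasoned that the electron-poor ring would respond mainly to how much density the alkene could push into it. It reasoned that two methyl groups on C5 would make the alkene a better donor. The forecaster thought that a carbonyl on C5 would pull density out of the alkene. It argued that the amide nitrogen would give only some of that back. It expected the amide group to add a cost of its own through its size as C2 approaches C5. The forecaster concluded that the methyl member would have the lower barrier, and it guessed a definite size for the gap.

What follows is electronic energy at ωB97M-V/def2-TZVP on geometries from B3LYP-D3(BJ)/def2-SVP in the gas phase wherever nothing else is named, with each barrier counted from the separated molecules. On the direction of the effect, the blind forecast that the methyl member would have the lower barrier holds: the barrier in electronic energy above the separated molecules at ωB97M-V/def2-TZVP//B3LYP-D3(BJ)/def2-SVP in the gas phase for the methyl member, 14.0 kcal/mol, is lower than that for the dimethylcarbamoyl member, 16.3 kcal/mol. The blind forecast of 3.0 kcal/mol for the gap by which the methyl member would lie below the other, both barriers taken in electronic energy above the separated molecules at ωB97M-V/def2-TZVP//B3LYP-D3(BJ)/def2-SVP in the gas phase, came out 0.7 kcal/mol too large, which counts as a hit.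

What is the difference itself, stated from one member to the other? The barrier in electronic energy above the separated molecules at ωB97M-V/def2-TZVP//B3LYP-D3(BJ)/def2-SVP in the gas phase of the dimethylcarbamoyl member lies 2.3 kcal/mol above that of the methyl member.

What has to be known next is how far each forming bond has come at the transition state. The bond to ask about is C2-C5, which ends on the changed carbon, and then C9-C11 at the other end of the alkene. A measure is needed before any answer. The bond orders are of Wiberg's kind, in the IAO basis, at B3LYP-D3(BJ)/def2-SVP. For these two bonds and their evenness, the two members are about the same in the mean share of their change in bond order that the two forming bonds have made, the share of its change in bond order that C9-C11 has made, the share of its change in bond order that C2-C5 has made and the synchronicity, all at the transition state.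

Where does each step end, once both bonds have closed? The reaction energy in electronic energy between the separate, relaxed molecules of the two sides at ωB97M-V/def2-TZVP//B3LYP-D3(BJ)/def2-SVP in the gas phase for the dimethylcarbamoyl member, -20.9 kcal/mol, is higher than that for the methyl member, -24.7 kcal/mol.

And what of the barriers at the level that supplied the geometries? The barrier in electronic energy above the separated molecules at B3LYP-D3(BJ)/def2-SVP in the gas phase for the methyl member, 9.8 kcal/mol, is lower than that for the dimethylcarbamoyl member, 12.8 kcal/mol.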